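`CC[S@:8](=O)[O:9][CH2:4][C:7]#[C:2]c1cccc(OC)c1`

Note to self: read the drawing first. In the reactant, S8 carries an ethyl group and one doubly bonded oxygen, and its other oxygen, O9, links it to the methylene carbon C4. C4 sits next to C7, one end of a carbon-carbon triple bond. The other end, C2, bears a phenyl ring with a methoxy group meta to the point of attachment. S8 has a defined configuration as drawn. The step in full: `CC[S@:8](=O)[O:9][CH2:4][C:7]#[C:2]c1cccc(OC)c1>>CC[S:8](=O)(=[O:9])[C:2](c1cccc(OC)c1)=[C:7]=[CH2:4]`.

As drawn, from left to right, this step is a [2,3] rearrangement of a propargyl sulfinate to an allenyl sulfone.

The new bond is C2-S8, which joins the sulfur to the ring-bearing alkyne carbon, and C4-O9 breaks. O9-S8 rises to a double bond. C7-C4 rises to a double bond as well, and C2-C7, a triple bond in the reactant, drops to a double bond. At the saddle point, S8, O9, C4, C7 and C2 form a ring of five atoms. The product is a sulfone: S8 holds the ethyl group, two doubly bonded oxygens and C2, with no configuration drawn at it. C2 carries the aryl ring and the sulfonyl group, C7 is the middle carbon of the allene with double bonds to C2 and C4, and C4 is a terminal methylene end.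

The zero of every barrier is the reactant at its lowest located minimum; no structure was relaxed in a solvent model: each such model acts on the gas-phase geometries as they are; every barrier here is an electronic energy at B3LYP-D3(BJ)/def2-SVP. This step's barrier is 33.6 kcal/mol in the gas phase and 32.1 kcal/mol in a conductor-like polarizable continuum model of toluene; that makes a shift of -1.5 kcal/mol. Across the 85 steps counted in this class, the median of the shifts is -1.0 kcal/mol, and -1.6 kcal/mol to -0.7 kcal/mol is the span of eight in ten; this step belongs to those counted and lies within that span. As for a further step of this class, take 1.0 kcal/mol off the value in the gas phase, and the result estimates that step's barrier in the conductor-like model of toluene; the margin on that is 0.6 kcal/mol, the span's greatest distance from the median; the margin is as wide as the shift scatters in the class and says nothing of a model's accuracy; with 0.6 kcal/mol of margin on 1.0 kcal/mol, eight cases of ten share the sign of the shift, while its size runs from -1.6 kcal/mol to -0.7 kcal/mol: which way is settled, how far is not. Taking this step as the case, 33.6 kcal/mol less 1.0 kcal/mol is 32.6 kcal/mol, and the calculation in the conductor-like model of toluene has 32.1 kcal/mol, and that leaves 0.5 kcal/mol, inside the margin; with nothing taken off the gap would be 1.5 kcal/mol. The def2-SVP basis is too small for the bonds of oxidised sulfur. On the same geometries the more reliable ωB97M-V/def2-TZVP gives this step a gas-phase barrier of 28.3 kcal/mol.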